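Start with what sits on the reacting atoms in the step in front of you: `[CH:9]#[N+:2][S-:6].C[N:8]=[CH2:7]>>C[N:8]1[CH:9]=[N:2][S:6][CH2:7]1`. The step drawn here, read from left to right, is a 1,3-dipolar cycloaddition of a nitrile sulfide to an imine. What do you see on the left? The nitrile sulfide `[CH:9]#[N+:2][S-:6]` is a chain of three heavy atoms: C9 at one end carries one hydrogen, N2 in the middle carries the formal positive charge, and S6 at the other end carries the formal negative charge. Its partner, the imine `[CH2:7]=[N:8]C`, has a methyl group on N8, and C7 is a methylene end with two hydrogens. And on the right? You find one neutral molecule, `C[N:8]1[CH:9]=[N:2][S:6][CH2:7]1`, a five-membered ring with no formal charges. Which bonds are new? Two bonds form: C9-N8 joins one end of the nitrile sulfide to the imine nitrogen, and S6-C7 joins the other end to the imine carbon. Which bonds are gone? C9-N2, a triple bond on the left, is a double bond on the right, and N8-C7 drops to a single bond.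

Each reaction energy is the difference between the separate, relaxed molecules of the two sides: what the product side has, less what the reactant side has; geometries, harmonic frequencies and energies are all computed at B3LYP-D3(BJ)/def2-SVP in the gas phase; in this class two molecules become one; 298.15 K, every species an ideal gas at 1 atm. In electronic energy the reaction energy is -46.5 kcal/mol, in free energy -30.8 kcal/mol: this step's correction comes to +15.7 kcal/mol. +12.1 kcal/mol is the entropy term by itself: two freely moving molecules have become one, which trades translation and rotation for vibration; the remaining +3.6 kcal/mol of the correction comes from zero-point energy and thermal enthalpy. Leaving the class aside and counting all 22,021 computed steps in which two molecules become one, none larger than 28 non-hydrogen atoms, +18.1 kcal/mol is the median correction, and from +16.1 kcal/mol to +19.7 kcal/mol lie four in five; for a similar step of a class not counted here: add 18.1 kcal/mol to its electronic reaction energy; margin 2.0 kcal/mol. The margin is too narrow for some kinds of joining, though, whose correction is only about 15 kcal/mol. Narrowed to this class (69 counted steps) the median correction is +17.5 kcal/mol and four in five fall between +15.9 kcal/mol and +18.8 kcal/mol; this step's own correction lies under that range. On a further step of the class the estimate of the reaction energy in free energy is its electronic reaction energy plus 17.5 kcal/mol, give or take 1.6 kcal/mol, as far as that range reaches from the median; such a margin covers the correction alone and says nothing of how accurate either reaction energy is. For this step the coarser estimate is -28.4 kcal/mol, the computed value -30.8 kcal/mol: 2.4 kcal/mol away, outside the coarser rule's margin of 2.0 kcal/mol. The class's rule, worked likewise: -46.5 kcal/mol plus 17.5 kcal/mol gives -29.0 kcal/mol, 1.8 kcal/mol from the computed -30.8 kcal/mol, outside the class's margin of 1.6 kcal/mol; of the two the class's rule lands nearer.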